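A: The forecaster saw the two structures, the bonds that change, the level, the medium and the questions put to it. It saw no number of the calculation: no energy, no length, no bond order.

B: Then start with the structures. What is the step?

A: The step as drawn: `C[C:6]1(C)[S:4][CH:5]=[CH:2][CH:7]=[C:1]1C=O>>C[C:6](C)=[C:1](C=O)/[CH:7]=[CH:2]\[CH:5]=[S:4]`

B: What can anyone read off that drawing?

A: The ring has six atoms: S4, C5, C2, C7, C1 and C6. C6 is saturated and carries two methyl groups, and C1 carries the aldehyde group. C2-C5 and C1-C7 are drawn as double bonds in the ring. S4-C6 breaks. C6-C1 rises to a double bond. C7-C2 rises to a double bond. S4-C5 rises to a double bond. C1-C7 drops to a single bond. C2-C5 drops to a single bond.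

B: And the name of the step?

A: The step drawn here, read from left to right, is a six-electron ring opening of a 2H-thiopyran, in which the bond from sulfur to the saturated ring carbon breaks, to an open-chain thiocarbonyl compound with a cis middle double bond.

B: How did the forecaster get from there to a barrier?

A: The forecaster reasoned that the two methyl groups on C6 would stabilise positive character there and lower the barrier. It expected the new tetrasubstituted double bond to help in the same direction. The forecaster thought the aldehyde group would extend the conjugation and assist the shift of the pi electrons.

B: What pushed the other way?

A: The forecaster expected the carbon-sulfur pi bond of the product to be weak, so the ring opening should be endothermic. The forecaster judged the barrier from that balance and from a concerted shift of the pi electrons.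

B: Where would that place the transition state?

A: The forecaster concluded that an endothermic step would have a late transition state shifted toward the product. It expected S4-C6 to be stretched a long way at that point, since a carbon-sulfur single bond would start out long.

B: Now the calculation. What kind of point is the saddle?

A: The optimised structure has a single imaginary frequency of 116i cm-1.

B: How high does it lie?

A: The level is PBE0-D3(BJ)/def2-SVP//B3LYP-D3(BJ)/def2-SVP in the gas phase, the energies are given in electronic energy and a barrier is counted from the minimum at the reactant end of the path, unless something else is named. The barrier in electronic energy above the minimum at the reactant end of the path in the gas phase, always with the saddle point and the minima on both sides as optimised at B3LYP-D3(BJ)/def2-SVP, comes to 24.4 kcal/mol at B3LYP-D3(BJ)/def2-SVP, 23.7 kcal/mol at B3LYP-D3(BJ)/6-31G(d), 28.1 kcal/mol at ωB97X-D/6-311+G(d,p), 28.5 kcal/mol at ωB97X-D/def2-SVP and 28.9 kcal/mol at PBE0-D3(BJ)/def2-SVP. The blind forecast of 28.0 kcal/mol for the barrier in electronic energy above the minimum at the reactant end of the path at PBE0-D3(BJ)/def2-SVP//B3LYP-D3(BJ)/def2-SVP in the gas phase proved 0.9 kcal/mol too low, which counts as a hit.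

B: And the open-chain end of the path?

A: The ring opening has a reaction energy that comes to 28.0 kcal/mol in electronic energy between the minima at the two ends of the path at PBE0-D3(BJ)/def2-SVP//B3LYP-D3(BJ)/def2-SVP in the gas phase.

B: Next the breaking bond. What are its lengths?

A: The calculation has S4-C6 measuring 1.88 Å at the reactant end of the path and S4-C6 measuring 2.88 Å at the transition state. The forecast of 2.40 Å for S4-C6 proved 0.48 Å too short.

B: And the look of the transition state?

A: By bond order is meant the Wiberg bond order in the IAO basis, by charge the IAO charge, at B3LYP-D3(BJ)/def2-SVP. S4-C6 has made 87% of its change in bond order at the transition state, with a bond order of 0.15 for S4-C6.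

B: What about the bonds around the ring?

A: The saddle point shows a bond order of 1.67 for S4-C5, a bond order of 1.47 for C6-C1 and a bond order of 1.58 for C7-C2. The remaining two bonds stand at a bond order of 1.20 for C1-C7 and a bond order of 1.27 for C2-C5. The blind forecast that the transition state would be late holds: the saddle point is late.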